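How does this selenium compound come apart, which bonds change on the way, and how high is the climb?

Let us start at the reactant end of the path, with `CC(C)[C:9]1([Se@@:1](C)=[O:2])CC[CH2:4]1`, and read the structure atom by atom. The molecule holds a four-membered carbon ring. One ring carbon, C9, carries an isopropyl group and Se1. Se1 in turn carries a methyl group and a double bond to O2. Next to C9 in the ring stands C4, and one of the hydrogens on C4 is named H4.

Now set the whole step beside it: `CC(C)[C:9]1([Se@@:1](C)=[O:2])CC[CH2:4]1>>CC(C)[C:9]1=[CH:4]CC1.C[Se:1][OH:2]`. The step drawn here, read from left to right, is a selenoxide syn elimination.

Compare the two sides of the arrow. The right side has two molecules, one the carbon ring with its isopropyl group, the other a small selenium fragment. The four-membered ring is still there. C4-C9 rises to a double bond, and Se1-O2 drops to a single bond. The isopropyl group stays on C9. Se1 has left with its methyl group and O2, and the former H4 now stands on O2. Two bonds break, H4-C4 and C9-Se1, and one forms, H4-O2.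

The drawing leaves three things open: where the highest point of the path lies, how high it stands, and how the changing bonds keep time with each other. To read the path we need two conventions. For the energies, unless something else is named, an energy here is an electronic energy at B3LYP-D3(BJ)/def2-SVP in the gas phase and a barrier is counted from the minimum at the reactant end of the path. By bond order is meant the Wiberg bond order in the IAO basis, by charge the IAO charge.

Keep your eye on H4, between C4 and O2, and on Se1 at C9. The calculation finds that the point at 50% of the stretch of the path in which the bonds change has an electronic energy at B3LYP-D3(BJ)/def2-SVP in the gas phase of 16.9 kcal/mol above the minimum at the reactant end of the path, with 1.49 Å for H4-O2 (bond order 0.22), 1.17 Å for H4-C4 (0.69), 2.58 Å for C9-Se1 (0.47).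

Where does the transition state lie? The transition state lies at 57% of the stretch of the path in which the bonds change. The climb to this saddle point comes out as an 18.3 kcal/mol barrier in electronic energy above the minimum at the reactant end of the path at B3LYP-D3(BJ)/def2-SVP in the gas phase. Right beside it stands a 26.2 kcal/mol barrier in electronic energy above the minimum at the reactant end of the path at ωB97M-V/def2-TZVP//B3LYP-D3(BJ)/def2-SVP in the gas phase.

How far have the three forming and breaking bonds come there? Early or late is judged here by the bond orders: on average the three forming and breaking bonds have come 49% of their way at the transition state (early under 40%, late over 60%), which makes it central; the place on the way, in per cent of the stretch, is a second measure. Has H4-C4 or H4-O2 come further at that point? H4-C4 and H4-O2 are about equally far along at the transition state. And along the whole stretch, do H4-C4 and H4-O2 change together or one after the other? Along the path H4-C4 and H4-O2 change together.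

The atoms to look at now are H4, O2, C4 and Se1. Next in the calculation, the point at 98% of the stretch of the path in which the bonds change has an electronic energy at B3LYP-D3(BJ)/def2-SVP in the gas phase of 3.7 kcal/mol above the minimum at the reactant end of the path, with 0.99 Å for H4-O2 (bond order 0.79), 1.89 Å for H4-C4 (0.07), 2.93 Å for C9-Se1 (0.07). The point at 98% of that stretch is not the path's end: its energy stands 9.6 kcal/mol above the minimum at the product end of the path. The step as a whole has a reaction energy that comes to -5.9 kcal/mol in electronic energy between the minima at the two ends of the path at B3LYP-D3(BJ)/def2-SVP in the gas phase.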